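The forecaster saw the drawn structures, the bonds that change, the level and the medium. It saw no number of the calculation. So I start from the drawing, as it did, and I commit to each reading before I go on.

The step as drawn: `C[C:10]1=[C:4](C(F)(F)F)[C@@:1]2(C(F)(F)F)[C:9](=O)[O:8][C@@H:2]1[CH:5]=[CH:3]2>>O=[C:9]=[O:8].C[c:10]1[cH:2][cH:5][cH:3][c:1](C(F)(F)F)[c:4]1C(F)(F)F`

As drawn, from left to right, this step is a retro-Diels-Alder loss of carbon dioxide from the bicyclic adduct of a 2-pyrone and an alkyne.

I read the left side first. C1, C4, C10, C2, C5 and C3 make a six-membered carbon ring. C4 and C10 share a double bond. C3 and C5 share another. C1 and C4 each carry a trifluoromethyl group. C10 carries a methyl group. C2 carries one hydrogen. C9 and O8 bridge the ring from C1 to C2, and C9 also bears a carbonyl oxygen. Now the right side. C1-C9 breaks. C2-O8 breaks. The bridge leaves as carbon dioxide. The ring stays behind as a benzene ring, with the methyl group and both trifluoromethyl groups on neighbouring carbons.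

Now the forecast, one thought at a time. The forecaster expected both bonds to go in one pericyclic event. It reasoned that a benzene ring and a carbon dioxide molecule would make a strong driving force. It expected a strongly exothermic step. The transition state should then be early. The breaking bonds should be stretched but not yet far, and the carbon ring should be only partly flattened. The forecaster judged C2-O8 to be the weaker of the two bonds. It judged C1-C9 to be the stronger. It reasoned that carbon-carbon bonds were long to begin with. It expected C1-C9 to reach the longer distance at the transition state, and it guessed a length for each bond. The forecaster thought the two trifluoromethyl groups would slightly reduce the gain from forming the ring. It thought they would also raise the cost of stretching C1-C9. It concluded that these costs should show in the barrier, and it guessed a figure for it.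

I turn to the calculation and take one question at a time. Is there a saddle point for this step? The calculation locates one with a single imaginary frequency of 624i cm-1. The path runs in one stage.

How long is the carbon-carbon bond at the top? The path opens with C1-C9 measuring 1.57 Å at the reactant end of the path and reaches C1-C9 measuring 1.83 Å at the transition state. The forecast of 2.22 Å for C1-C9 is 0.39 Å longer than the calculated value.

I ask the same of the carbon-oxygen bond. The optimised structures give C2-O8 measuring 1.46 Å at the reactant end of the path and C2-O8 measuring 1.90 Å at the transition state. The forecast of 2.10 Å for C2-O8 is 0.20 Å longer than the calculated value. The forecast that C1-C9 would be the longer of the two bonds at the transition state does not hold.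

How high is the climb? I fix the convention first: barriers are counted from the reactant at its lowest located minimum; unless something else is named they are given in electronic energy, in the gas phase, at ωB97M-V/def2-TZVP//B3LYP-D3(BJ)/def2-SVP. The barrier in electronic energy above the reactant at its lowest located minimum in the gas phase, always with the saddle point and the minima on both sides as optimised at B3LYP-D3(BJ)/def2-SVP, comes to 16.9 kcal/mol at B3LYP-D3(BJ)/def2-SVP, 16.1 kcal/mol at B3LYP-D3(BJ)/6-31G(d), 20.5 kcal/mol at ωB97X-D/6-311+G(d,p), 21.0 kcal/mol at ωB97X-D/def2-TZVP and 21.8 kcal/mol at ωB97M-V/def2-TZVP. The blind forecast of 28.0 kcal/mol for the barrier in electronic energy above the reactant at its lowest located minimum at ωB97M-V/def2-TZVP//B3LYP-D3(BJ)/def2-SVP in the gas phase lies 6.2 kcal/mol over the calculated value.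

Does the medium move that climb? I take the two continuum models in turn. Going from the gas phase to the SMD (solvation model based on density) continuum model of toluene at B3LYP-D3(BJ)/def2-SVP, in electronic energy, moves the barrier, counted from the reactant at its lowest located minimum, by 0.3 kcal/mol, which counts as about the same. Going from the gas phase to the SMD (solvation model based on density) continuum model of acetonitrile at B3LYP-D3(BJ)/def2-SVP, in electronic energy, moves the barrier, counted from the reactant at its lowest located minimum, by 0.4 kcal/mol, which counts as about the same.

And the step as a whole? The calculation assigns it a reaction energy of -43.5 kcal/mol in electronic energy between the separate, relaxed molecules of the two sides at ωB97M-V/def2-TZVP//B3LYP-D3(BJ)/def2-SVP in the gas phase.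

One question is left: what does the saddle point look like? By bond order is meant the Wiberg bond order in the IAO basis, by charge the IAO charge, at B3LYP-D3(BJ)/def2-SVP. I start with the two breaking bonds, and I read a C1-C9 bond order of 0.57 at the transition state and a C2-O8 bond order of 0.45. Inside the departing bridge I read an O8-C9 bond order of 1.42. C3-C5 and C4-C10 are the drawn double bonds of the reactant. Their values are a C3-C5 bond order of 1.69 at the transition state and a C4-C10 bond order of 1.65. C1-C3, C1-C4, C5-C2 and C2-C10 are drawn single in the reactant. I read a C1-C3 bond order of 1.11 at the transition state and a C1-C4 bond order of 1.07. Beside them stand a C5-C2 bond order of 1.18 and a C2-C10 bond order of 1.13. The motion across the top comes next. C1-C9 makes up 50% of the stretching of the two breaking bonds in the imaginary mode, and C2-O8 makes up 50% of the stretching of the two breaking bonds in the imaginary mode. Now the progress of each breaking bond. C1-C9 has made 35% of its change in bond order at the transition state. C2-O8 has made 49% of its change in bond order. The two breaking bonds have made 42% of their change in bond order on average. The blind forecast that the transition state would be early does not hold: the saddle point is central.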